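`CCC(=O)[C:5]#[N+:2][S-:9].C1C[C:7](=[O:1])CCO1`

Two bonds have to be made in this step, C5-C7 and S9-O1, and no bond is broken outright; as drawn it reads `CCC(=O)[C:5]#[N+:2][S-:9].C1C[C:7](=[O:1])CCO1>>CCC(=O)[C:5]1=[N:2][S:9][O:1][C:7]12CCOCC2`. In the nitrile sulfide `CCC(=O)[C:5]#[N+:2][S-:9]`, the chain C5, N2, S9 carries a formal plus charge on N2 and a formal minus charge on S9, with C5 triply bonded to N2. C5 also bears a ketone group with an ethyl end, and that group stays in place on both sides of the arrow. The other partner, `[O:1]=[C:7]1CCOCC1`, is a six-membered ring holding one ring oxygen and one ketone group. Its carbonyl carbon is C7 and its carbonyl oxygen is O1. The product `CCC(=O)[C:5]1=[N:2][S:9][O:1][C:7]12CCOCC2` has a new five-membered ring beside the six-membered one, and the two rings share one carbon. That shared carbon is C7. In the new ring, S9 sits between N2 and O1. C7-O1 drops to a single bond. C5-N2 is drawn triple on the left of the arrow and double on the right.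

As drawn, from left to right, this step is a 1,3-dipolar cycloaddition of a nitrile sulfide to a carbonyl group. This way round is one of two ways in which these two partners could add; calculation alone does not settle which way such partners take in an experiment.

What the drawing leaves open is the path itself: where its top lies, how high that top stands, and where the two pairs of atoms stand along the way. Throughout, the setting, unless another is named: electronic energy, B3LYP-D3(BJ)/def2-SVP, the gas phase, with a barrier measured from the complex of the two partners. Likewise, bond orders are Wiberg bond orders in the IAO basis. The path has a single stage.

The atoms to watch are C5 and C7 on one side of the new ring, S9 and O1 on the other. 2% of the way along the stretch of the path in which the bonds change, the electronic energy at B3LYP-D3(BJ)/def2-SVP in the gas phase lies 15.2 kcal/mol above the complex of the two partners; C5-C7 measures 2.50 Å (bond order 0.06), S9-O1 measures 2.79 Å (0.04).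

Where does the transition state lie? The transition state lies at 46% of the stretch of the path in which the bonds change.

How far have the bond changes come at that transition state? Judged by how far the bond changes have come at the transition state, 37% on average (under 40% early, over 60% late), the transition state is early; the per cent of the stretch says where it lies on the way, which is another measure.

How high is the barrier? The path has a barrier that comes to 24.7 kcal/mol in electronic energy above the complex of the two partners at B3LYP-D3(BJ)/def2-SVP in the gas phase. Beside it stands a barrier that comes to 26.7 kcal/mol in electronic energy above the complex of the two partners at ωB97M-V/def2-TZVP//B3LYP-D3(BJ)/def2-SVP in the gas phase.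

Back to the same two pairs of atoms, C5 with C7 and S9 with O1, on the far side of the transition state. 74% of the way along the stretch of the path in which the bonds change, the electronic energy at B3LYP-D3(BJ)/def2-SVP in the gas phase lies 16.0 kcal/mol above the complex of the two partners; C5-C7 measures 1.63 Å (bond order 0.84), S9-O1 measures 2.24 Å (0.59). The path goes on beyond the point at 74% of that stretch: the energy there is still 25.0 kcal/mol above the minimum at the product end of the path. The step has a reaction energy of -9.0 kcal/mol in electronic energy between the minima at the two ends of the path at B3LYP-D3(BJ)/def2-SVP in the gas phase. B3LYP-D3(BJ)/def2-SVP puts this step's reaction energy too high: on the same geometries ωB97M-V/def2-TZVP gives -23.4 kcal/mol.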